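Let us take the board slowly and read the drawing before anything else. One molecule is `COC(=O)[CH:5]=[N+:9]=[N-:6]`: C5 carries one hydrogen and a methyl ester group, N9 stands in the middle of the diazo unit, and N6 is its terminal nitrogen. The other is `C[C:1](C(=O)C(F)(F)F)=[CH2:4]`: C1 carries a methyl group and a trifluoroacetyl group, and C4 is a methylene end with two hydrogens. So one alkene carbon holds two substituents and the other holds none, while the diazo carbon holds the ester. We write the step as `COC(=O)[CH:5]=[N+:9]=[N-:6].C[C:1](C(=O)C(F)(F)F)=[CH2:4]>>COC(=O)[C@@H:5]1[N:9]=[N:6][C@:1](C)(C(=O)C(F)(F)F)[CH2:4]1`.

As drawn, from left to right, this step is a 1,3-dipolar cycloaddition of a diazo compound to an alkene.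

The drawn product holds a ring of five atoms. Walking round it, we meet C5, N9, N6, C1 and C4. Two bonds form, C5-C4 and N6-C1. On the way, C4-C1 drops to a single bond, and C5-N9 drops to a single bond. The ester stays on C5, and the methyl and trifluoroacetyl groups stay on C1.

What we want now is the course of this step along its path, and for that we need our terms on the board. Unless something else is named, barriers are counted from the complex of the two partners and given in electronic energy, in the gas phase, at B3LYP-D3(BJ)/def2-SVP. For the bonds, the bond orders are of Wiberg's kind, in the IAO basis.

Two distances are worth watching, C5-C4 and N6-C1. Where along the stretch does the transition state stand? The transition state comes at 36% of the stretch of the path in which the bonds change. We put our finger on C5-C4 and N6-C1 at that spot. Once 36% of the stretch of the path in which the bonds change lies behind, the electronic energy at B3LYP-D3(BJ)/def2-SVP in the gas phase has come to 15.6 kcal/mol above the complex of the two partners; C5-C4 measures 2.09 Å (bond order 0.44), N6-C1 measures 2.46 Å (0.20).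

How far have C5-C4 and N6-C1 come in bond order at this saddle point? The two forming bonds have made 33% of their change in bond order at the transition state, on average: by that measure (under 40% early, over 60% late) it is early; where it lies on the way, in per cent of the stretch, is another measure.

And how high is the climb to it? The calculation gives a barrier that comes to 15.6 kcal/mol in electronic energy above the complex of the two partners at B3LYP-D3(BJ)/def2-SVP in the gas phase. Beside it stands a barrier that comes to 17.6 kcal/mol in electronic energy above the complex of the two partners at ωB97M-V/def2-TZVP//B3LYP-D3(BJ)/def2-SVP in the gas phase.

Do C5-C4 and N6-C1 change together, or does one trail the other? Along the path N6-C1 lags behind C5-C4.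

At what point of the stretch does each of the two reach its midpoint? C5-C4 is half changed at 38% of the stretch of the path in which the bonds change, and N6-C1 is half changed at 64% of that stretch. Along the path the bonds change in one stage.

Then we read C5-C4 and N6-C1 again. Once 98% of the stretch of the path in which the bonds change lies behind, the electronic energy at B3LYP-D3(BJ)/def2-SVP in the gas phase has come to 10.9 kcal/mol below the complex of the two partners; C5-C4 measures 1.56 Å (bond order 0.96), N6-C1 measures 1.67 Å (0.81). The point at 98% of that stretch is not the path's end: its energy stands 3.2 kcal/mol above the minimum at the product end of the path. For the whole step we find a -14.1 kcal/mol reaction energy in electronic energy between the minima at the two ends of the path at B3LYP-D3(BJ)/def2-SVP in the gas phase. With the geometries unchanged, a better level, ωB97M-V/def2-TZVP, gives this step a reaction energy of -23.0 kcal/mol.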